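Student: In `C=CC/[N+:2]([O-:7])=[CH:3]/c1ccccc1.[CH:9]#[CH:5]>>C=CC[N:2]1[O:7][CH:5]=[CH:9][C@@H:3]1c1ccccc1`, how high is the barrier, and what does the transition state look like?

Tutor: The forecaster thought of a three-atom dipole from O7 through the positively charged N2 to C3 adding across the triple bond. The step drawn here, read from left to right, is a 1,3-dipolar cycloaddition of a nitrone to an alkyne. Partner A is `C=CC/[N+:2]([O-:7])=[CH:3]/c1ccccc1`, which bears N2, C3 and O7, and partner B is `[CH:9]#[CH:5]`, which bears C5 and C9.

Let us read the drawing next. C3 bonds to C9 and O7 bonds to C5, and a five-membered ring closes. C3-N2 drops to a single bond, and the triple bond C9-C5 becomes a double bond. C3 bears the phenyl group and N2 bears the allyl group, while C5 and C9 carry only hydrogen.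

Now follow the reasoning from these structures alone. The forecaster reasoned that an unsubstituted partner B should bring no strong polarization to the step. It reasoned that alkyne frontier orbitals lying somewhat apart would make the climb a little steeper than for a comparable alkene. The forecaster argued that the lost conjugation between the phenyl group and the nitrone would add a further small cost. The forecaster inferred a value for the electronic barrier above the weakly bound complex from these costs. The forecaster mistook the carbon terminus of a nitrone for the better nucleophilic partner toward an unactivated triple bond, though a nitrone's nucleophilic end is the oxygen. It expected C3-C9 to be somewhat shorter than O7-C5. The forecaster pictured the alkyne as only modestly bent. The forecaster concluded that the two partial bonds would lie close in length and that the transition state would be central.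

Now to the path itself: the path has a single stage. The optimised structure has a C3-C9 distance of 2.20 Å at the transition state. The forecast of 2.22 Å for C3-C9 came out 0.02 Å too long, which counts as a hit. On the oxygen side there is an O7-C5 distance of 2.06 Å. The forecast of 2.30 Å for O7-C5 came out 0.24 Å too long. The finished ring carries a C3-C9 distance of 1.51 Å at the product end of the path and an O7-C5 distance of 1.35 Å.

Next, a note on terms: charges are IAO charges and bond orders are Wiberg bond orders in the IAO basis, at B3LYP-D3(BJ)/def2-SVP. How far have the bonds come, then? For the forming pair, the bond order of C3-C9 at the transition state, 0.33, and that of O7-C5, 0.35, are about the same. Among the bonds already present, the structure shows a bond order of 1.33 for C3-N2 at the transition state, a bond order of 2.54 for C9-C5 and a bond order of 1.20 for N2-O7. C3-C9 stands at 34% of its change in bond order, and O7-C5 stands at 31% of its change in bond order. The two forming bonds have made 32% of their change in bond order on average. The blind forecast that the transition state would be central does not hold: this is an early transition state.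

The reacting atoms carry charges as well. Partner A offers O7 with a charge of -0.52 e at the reactant end of the path and O7 with a charge of -0.42 e at the transition state. Partner B has C5 with a charge of -0.20 e at the reactant end of the path and C5 with a charge of -0.13 e at the transition state.

Energies come at the end. Unless something else is named, an energy here is an electronic energy at ωB97M-V/def2-TZVP on geometries from B3LYP-D3(BJ)/def2-SVP in the gas phase and a barrier is counted from the complex of the two partners. What does it cost to bend the partners into shape? The electronic distortion energy of partner B at B3LYP-D3(BJ)/def2-SVP in the gas phase, 9.7 kcal/mol, is smaller than that of partner A, 16.1 kcal/mol. The 16.1 kcal/mol of electronic energy to distort partner A, the 9.7 kcal/mol of electronic energy to distort partner B and the electronic interaction energy of -14.2 kcal/mol between them add up to the barrier of 11.6 kcal/mol in electronic energy above the separated molecules at B3LYP-D3(BJ)/def2-SVP in the gas phase. Beside it stands an 18.5 kcal/mol barrier at B3LYP-D3(BJ)/def2-SVP in the gas phase, in electronic energy, above the complex of the two partners. Keep basis-set superposition in mind: with a double-zeta basis, partners that sit close use each other's basis functions, so the complex and the saddle point both come out a few kcal/mol too low relative to the separated molecules.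

Continuum models of the surroundings enter next. Going from the gas phase to the SMD (solvation model based on density) continuum model of toluene at B3LYP-D3(BJ)/def2-SVP, in electronic energy, raises the barrier, counted from the separated molecules, by 1.5 kcal/mol. Going from the gas phase to the SMD (solvation model based on density) continuum model of acetonitrile at B3LYP-D3(BJ)/def2-SVP, in electronic energy, raises the barrier, counted from the separated molecules, by 2.9 kcal/mol.

Over the whole step, the calculation arrives at a reaction energy of -42.2 kcal/mol at ωB97M-V/def2-TZVP//B3LYP-D3(BJ)/def2-SVP in the gas phase, in electronic energy, between the minima at the two ends of the path.

Now the climb from the complex itself, for which the computed answer is a 20.4 kcal/mol barrier at ωB97M-V/def2-TZVP//B3LYP-D3(BJ)/def2-SVP in the gas phase, in electronic energy, above the complex of the two partners. The blind forecast of 16.0 kcal/mol for the barrier in electronic energy above the complex of the two partners at ωB97M-V/def2-TZVP//B3LYP-D3(BJ)/def2-SVP in the gas phase came out 4.4 kcal/mol too low.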